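A methoxy group and a methoxymethyl group sit next to the reacting atoms in `COC[CH2:2][C:5][O:6]C>>COC/[CH:2]=[CH:5]\[O:6]C`. As drawn, from left to right, this step is a 1,2-shift of hydrogen in a singlet carbene.

What is the reactant, `CO[C]CCOC`? It is an open chain of three carbon atoms with an oxygen at each end, and each oxygen carries a methyl group. The molecule has no ring and no formal charge.

Which atom is the carbene centre? It is C5, at one end of the chain. C5 has two neighbours, C2 and O6, and carries no hydrogen. O6 is the oxygen of the methoxy group, and its methyl carbon has no label.

What sits on the neighbouring carbon? C2 is a methylene carbon. It holds two hydrogens, one of them named H2. Its other two bonds go to C5 and to the unlabelled methylene carbon of the methoxymethyl group. The oxygen of that group lies two bonds away from C2.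

Does any atom enter or leave? Reactant and product are isomers, with five carbons, two oxygens and ten hydrogens on each side.

Which bonds change? H2-C5 forms. H2-C2 breaks. C2-C5 rises to a double bond, and it is drawn as a single bond in the reactant. O6 stays bonded to C5 on both sides of the arrow, and the unnamed hydrogen stays on C2.

What is new in the product, `C[O:6]/[CH:5]=[CH:2]\COC`? A double bond now joins C2 and C5. C5 bears the former H2 and the methoxy group, and C2 bears one hydrogen and the methoxymethyl group. As drawn, these two groups stand cis across the double bond.

Counted from the reactant at its lowest located minimum; in this class one molecule passes through the saddle point; all at B3LYP-D3(BJ)/def2-SVP, geometries and harmonic frequencies too, as an ideal gas at 298.15 K and 1 atm. From electronic to Gibbs free energy a barrier adds three changes: zero-point energy, thermal enthalpy, and entropy times minus the temperature. This reaction's barrier: 21.6 kcal/mol in electronic energy, 19.1 kcal/mol in free energy; the correction is -2.5 kcal/mol. 117 reactions counted for the class: a median correction of -1.6 kcal/mol, four in five between -2.6 kcal/mol and -0.8 kcal/mol; here it lies inside that range. For a further reaction of the class: its electronic barrier less 1.6 kcal/mol, margin 1.0 kcal/mol: enough in at least four of five counted reactions. What the median correction gives here, 20.0 kcal/mol, misses the computed 19.1 kcal/mol by 0.9 kcal/mol: inside the margin.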